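What is the barrier of the step below, and what value does it take in each kind of energy?

The step as drawn is `CO[C:6](=[CH2:5])[CH-:1][N+:2]#[C:7]COC(C)=O>>CO[C:6]1=[CH:1][N:2]=[C:7](COC(C)=O)[CH2:5]1`. C7 carries a methylene group with an acetate ester on it and is joined to N2 through a triple bond. N2 bears the formal positive charge and its neighbour C1 the formal negative charge. C1 has one hydrogen and is joined to C6, which bears a methoxy group and a double bond to the methylene end C5. C7-C5 forms in this step, and the product is a five-membered ring. Within that ring, C1-C6 rises to a double bond and C6-C5 drops to a single bond. The methoxy group stays on C6 and the ester side chain stays on C7, which is doubly bonded to N2 in the product. The product is neutral as drawn, with both formal charges gone.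

As drawn, from left to right, this step is a 1,5-electrocyclisation of a C-vinyl nitrile ylide.

What remains open cannot be read off the drawing. How high does the saddle point lie above the reactant? What value does each kind of energy give for that height? Where does the step end in energy?

The setting, unless another is named: electronic energy, ωB97M-V/def2-TZVP//B3LYP-D3(BJ)/def2-SVP, the gas phase, with a barrier measured from the reactant at its lowest located minimum. The step has a barrier of 12.1 kcal/mol above the reactant at its lowest located minimum, in electronic energy at ωB97M-V/def2-TZVP//B3LYP-D3(BJ)/def2-SVP in the gas phase.

The answer now passes from this bare electronic energy through the other kinds, one at a time. Zero-point energy comes first, with a barrier of 11.9 kcal/mol above the reactant at its lowest located minimum, in electronic energy with zero-point energy at ωB97M-V/def2-TZVP//B3LYP-D3(BJ)/def2-SVP in the gas phase. For the enthalpy, the step shows a barrier of 11.2 kcal/mol above the reactant at its lowest located minimum, in enthalpy at ωB97M-V/def2-TZVP//B3LYP-D3(BJ)/def2-SVP in the gas phase. The free energy at a standard pressure comes next, with a barrier of 12.9 kcal/mol above the reactant at its lowest located minimum, in free energy (harmonic, 1 atm) at ωB97M-V/def2-TZVP//B3LYP-D3(BJ)/def2-SVP in the gas phase. Treating the low modes after Grimme gives a barrier of 12.4 kcal/mol above the reactant at its lowest located minimum, in free energy (low modes after Grimme, 1 atm) at ωB97M-V/def2-TZVP//B3LYP-D3(BJ)/def2-SVP in the gas phase.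

The remaining choice is the standard state. The standard state of a free energy for a dissolved species is the fixed reference concentration at which that species is counted, in place of a fixed reference pressure. On that concentration footing, the harmonic treatment has a barrier of 12.9 kcal/mol above the reactant at its lowest located minimum, in free energy (harmonic, 1 M) at ωB97M-V/def2-TZVP//B3LYP-D3(BJ)/def2-SVP in the gas phase. The treatment after Grimme has a barrier of 12.4 kcal/mol above the reactant at its lowest located minimum, in free energy (low modes after Grimme, 1 M) at ωB97M-V/def2-TZVP//B3LYP-D3(BJ)/def2-SVP in the gas phase.

Where the step leads is the last question. The path shows a -35.4 kcal/mol reaction energy between the minima at the two ends of the path, in electronic energy at B3LYP-D3(BJ)/def2-SVP in the gas phase. The step has a -42.1 kcal/mol reaction energy between the minima at the two ends of the path, in electronic energy at ωB97M-V/def2-TZVP//B3LYP-D3(BJ)/def2-SVP in the gas phase.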